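I start with the drawing: `CN(C)C(=O)C[S:1]C.C[C:5](=[O:8])[O:2][OH:6]>>CN(C)C(=O)C[S@:1](C)=[O:6].C[C:5]([OH:8])=[O:2]`. S1 carries a methyl group and a methylene group, and that methylene leads on to the dimethylamide group. O6 carries H6 and is bonded to O2. O2 sits on C5, and C5 carries a methyl group and a double bond to O8. Now I read the changes. Two bonds form, S1-O6 and H6-O8. Two bonds break, O6-H6 and O6-O2. H6 goes from O6 to O8, and O6 goes from O2 to S1. On the carbon, C5-O8 drops to a single bond and O2-C5 rises to a double bond.

The step drawn here, read from left to right, is an oxidation of a sulfide or thiophene at sulfur by a peracid. The barrier is computed for the neutral sulfide and the neutral peracid in the gas phase, so it gives no rate, and this step alone does not show how a sulfide compares with its sulfoxide.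

I have three questions. How high is the saddle point of this step? What happens to that number when I change the kind of energy? From which zero do I count it? I take them in that order.

I fix my ground now: what follows is electronic energy at ωB97M-V/def2-TZVP on geometries from B3LYP-D3(BJ)/def2-SVP in the gas phase, with each barrier counted from the separated molecules, wherever nothing else is named. The saddle point gives a 14.0 kcal/mol barrier at ωB97M-V/def2-TZVP//B3LYP-D3(BJ)/def2-SVP in the gas phase, in electronic energy, above the separated molecules. That is my reference, and I move on from it one term at a time.

Zero-point energy is the vibrational energy that a molecule keeps even in its lowest state. With that term included I write down a 14.0 kcal/mol barrier at ωB97M-V/def2-TZVP//B3LYP-D3(BJ)/def2-SVP in the gas phase, in electronic energy with zero-point energy, above the separated molecules. Enthalpy is the next kind on my list, and I get a 13.9 kcal/mol barrier at ωB97M-V/def2-TZVP//B3LYP-D3(BJ)/def2-SVP in the gas phase, in enthalpy, above the separated molecules. I commit to free energy now, and the harmonic treatment gives a 25.4 kcal/mol barrier at ωB97M-V/def2-TZVP//B3LYP-D3(BJ)/def2-SVP in the gas phase, in free energy (harmonic, 1 atm), above the separated molecules. I turn to the low modes and take a 26.8 kcal/mol barrier at ωB97M-V/def2-TZVP//B3LYP-D3(BJ)/def2-SVP in the gas phase, in free energy (low modes after Grimme, 1 atm), above the separated molecules. The standard state is the remaining choice. The harmonic treatment then gives a 23.5 kcal/mol barrier at ωB97M-V/def2-TZVP//B3LYP-D3(BJ)/def2-SVP in the gas phase, in free energy (harmonic, 1 M), above the separated molecules. The low-mode treatment gives a 24.9 kcal/mol barrier at ωB97M-V/def2-TZVP//B3LYP-D3(BJ)/def2-SVP in the gas phase, in free energy (low modes after Grimme, 1 M), above the separated molecules.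

Now the starting point. Every barrier so far counts from the separated molecules. A second zero gives a 20.7 kcal/mol barrier at ωB97M-V/def2-TZVP//B3LYP-D3(BJ)/def2-SVP in the gas phase, in electronic energy, above the complex of the two partners. In free energy the same zero gives a 20.8 kcal/mol barrier at ωB97M-V/def2-TZVP//B3LYP-D3(BJ)/def2-SVP in the gas phase, in free energy (harmonic, 1 M), above the complex of the two partners.

How far apart do the two zeros lie? I check that gap once more on the geometry level itself. Counted from the complex of the two partners the barrier in electronic energy at B3LYP-D3(BJ)/def2-SVP in the gas phase is 10.7 kcal/mol higher than counted from the separated molecules. One caution: in a basis of this size each partner borrows the other's basis functions once the two are close, which lowers the complex and the transition state by a few kcal/mol against the separated molecules (basis-set superposition).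

One question remains: where does the step lead? The step has a reaction energy of -51.7 kcal/mol at ωB97M-V/def2-TZVP//B3LYP-D3(BJ)/def2-SVP in the gas phase, in electronic energy, between the minima at the two ends of the path. I also note a reaction energy of -42.4 kcal/mol at B3LYP-D3(BJ)/def2-SVP in the gas phase, in electronic energy, between the minima at the two ends of the path.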